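What sits on and next to the reacting atoms? The step is drawn as `CN(C)C(=O)[CH2:7][C:3](=O)[CH:4]=[N+:8]=[N-:6]>>CN(C)C(=O)[CH2:7][CH:4]=[C:3]=O.[N:8]#[N:6]`.

The step drawn here, read from left to right, is a Wolff rearrangement.

What does the left side hold? It holds a single molecule. C3 is a ketone carbon, with a double bond to its oxygen and single bonds to C7 and C4. C7 is a methylene carbon that bears the dimethylamide group. C4 carries one hydrogen and is the carbon of a diazo group: it is doubly bonded to N8, which has a formal positive charge, and N8 is doubly bonded to N6, which has a formal negative charge.

What stands on the right? There are two molecules. `CN(C)C(=O)CC=C=O` is a ketene, and `[N:8]#[N:6]` is dinitrogen, built from N8 and N6. Neither molecule carries a formal charge.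

Which bonds are gone, and which are new? C7-C3 breaks, and C4-N8 breaks. C7-C4 forms, which places the methylene carbon on the carbon that held the diazo group. C3-C4, single on the left, rises to a double bond, so C3 on the right has two double bonds, one to its oxygen and one to C4. N8-N6, double on the left, is a triple bond on the right.

Energies, geometries and harmonic frequencies alike come from B3LYP-D3(BJ)/def2-SVP, gas phase; both reaction energies are taken between the separate, relaxed molecules of the two sides, the reactant side's energy being taken off the product side's; the class is one in which one molecule becomes two.

This step's reaction energy: -18.6 kcal/mol in electronic energy, -22.1 kcal/mol with zero-point energy; the correction is -3.5 kcal/mol.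

Every vibration keeps some energy even at absolute zero, its zero-point energy; two molecules made from one have fewer vibrations together than the one had.

Across all classes, over 8,144 computed steps in which one molecule becomes two (none larger than 24 non-hydrogen atoms), the middle one of the corrections is -3.8 kcal/mol; four in five stay between -5.0 kcal/mol and -2.4 kcal/mol; a step of an unknown class can go by this: take 3.8 kcal/mol off its electronic reaction energy, give or take 1.4 kcal/mol.

Narrowed to this class (110 counted steps) the median correction is -2.9 kcal/mol and four in five fall between -3.0 kcal/mol and -2.7 kcal/mol; this step lies under that range.

For a further step of the class: take 2.9 kcal/mol off its electronic reaction energy to obtain the one with zero-point energy; margin 0.2 kcal/mol, that range's farthest reach from its median; the two margins come from how far the corrections scatter; the error of the level itself is in neither.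

On this step the coarser rule gives -22.4 kcal/mol against -22.1 kcal/mol computed: 0.3 kcal/mol apart, inside the coarser rule's margin of 1.4 kcal/mol.

By the class's median, -18.6 kcal/mol less 2.9 kcal/mol, the estimate for this step is -21.5 kcal/mol: a gap of 0.6 kcal/mol to the computed -22.1 kcal/mol, outside the class's margin of 0.2 kcal/mol; of the two the rule by the count of molecules lands nearer. On the same geometries the more reliable ωB97M-V/def2-TZVP gives this step an electronic reaction energy of -30.2 kcal/mol.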